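In `CC(C)[C@@:3]1(C)[CH:6]=[CH:9][O:4]1`, C3 carries an isopropyl group and a methyl group, and its two remaining bonds run to O4 and C6. C6 and C9 each bear one hydrogen and no other group. The one double bond of the molecule lies between them, and C9 is also bonded to O4. Going from C3 through C6 and C9 to O4 and back to C3 traces a four-membered ring with one oxygen in it.

What does this ring become? The reaction as drawn is `CC(C)[C@@:3]1(C)[CH:6]=[CH:9][O:4]1>>CC(C)/[C:3](C)=[CH:6]/[CH:9]=[O:4]`. The product has no ring. It is an open chain that ends in an aldehyde, with O4 as the carbonyl oxygen on C9, and C3 is now joined to C6 by a double bond.

Which connections change? O4-C3 breaks, and that is the one connection lost. No new connection is made, since every pair of atoms bonded in the product is already bonded in the reactant. The rest is a change of bond type along the same chain of atoms. The carbon-carbon double bond shifts from between C6 and C9 to between C3 and C6, and a second double bond appears between C9 and O4. The reactant has one double bond and the product has two, and the bond lost at C3 pays for the extra one.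

What happens to the groups? The isopropyl group and the methyl group stay on C3, and the hydrogens stay on C6 and C9. C3 starts with four different neighbours and is drawn as a stereocentre. In the product that stereocentre is gone, and C3 carries the double bond to C6 along with its two alkyl groups. That double bond has a defined geometry as drawn, with the isopropyl group trans to C9 and the methyl group cis to C9.

How high is the pass between these two structures?

Each number in a solvent rests on single points at the gas-phase geometries, in electronic energy at B3LYP-D3(BJ)/def2-SVP, and is set against the gas phase; the barrier is counted from the minimum at the reactant end of the path; up to 0.5 kcal/mol counts as about the same. The calculation gives this ring opening a barrier of 23.7 kcal/mol in the gas phase. For acetonitrile, the conductor-like model lowers the barrier by 2.3 kcal/mol; SMD lowers it by 2.0 kcal/mol. For toluene, the conductor-like model lowers the barrier by 1.2 kcal/mol; SMD lowers it by 1.0 kcal/mol. Of the two solvents in the conductor-like model, acetonitrile gives the lower barrier, by 1.1 kcal/mol.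

The charges are IAO charges. The labelled atoms are C3, C6, C9 and O4, which make up the ring as drawn, and at them O4-C3 breaks, O4-C9 rises to a double bond, C6-C3 rises to a double bond and C9-C6 drops to a single bond. At the transition state the labelled atoms bear 0.27 e more charge, signs aside, than at the reactant end of the path. Of every 100 steps computed alike whose labelled atoms bear over 0.10 e more charge, signs aside, at the transition state, acetonitrile in the conductor-like model lowers the barrier in 64, leaves it about the same in 21 and raises it in 15: this step is one of the 64 with the lower barrier; in SMD acetonitrile lowers this step's barrier.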